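`[Pd+:1](<-[OH:6][B-:5]1([c:3]2ccc(cc2)F)OCCO1)(<-[P:2](C)(C)c1ccccc1)[c:4]1c(/N=C(/CSc2n(-c3ccc(C)cc3)c(C)nn2)S)cccc1`

I start with what stays put. Pd1 holds C4, P2 and O6 on both sides of the step, and the glycol ring stays on B5. Here is the step: `[Pd+:1](<-[OH:6][B-:5]1([c:3]2ccc(cc2)F)OCCO1)(<-[P:2](C)(C)c1ccccc1)[c:4]1c(/N=C(/CSc2n(-c3ccc(C)cc3)c(C)nn2)S)cccc1>>[Pd:1]([c:3]1ccc(F)cc1)(<-[P:2](C)(C)c1ccccc1)([c:4]1ccccc1/N=C(/CSc1nnc(n1-c1ccc(cc1)C)C)S)<-[OH:6][B:5]1OCCO1`. The drawing shows a transmetalation from boron to palladium. The phosphine is dimethylphenylphosphine, bound through P2. On boron I read C3 of the fluorophenyl ring, O6 and the glycol oxygens. C3 already touches Pd1 at the start, though the drawing shows no bond between the two. The side chain ortho to C4 carries an imine, a thiol and a triazole ring. The source of both geometries and energies is OrbMol v2, a neural network potential. The bond Pd1-C3 is completed, and C3-B5 is lost. This is one step of the cycle, from a complex treated as formed.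

The forecaster treated the side chain ortho to C4 as a spectator that did not reach the metal. The ring of palladium, oxygen, boron and carbon already stood preorganised, and the aryl group only had to slide from a loose contact into a true sigma bond while B5 relaxed from tetrahedral towards trigonal, so the forecaster looked for a modest barrier. The glycol oxygens were thought to donate into boron and help the release, while the para fluorine slightly weakened the carbon as a nucleophile. Phosphorus opposite the new bond was taken as a strong opposing pull that kept the barrier from being tiny. The end still looked clearly downhill, as charge separation across the boronate collapsed, a strong bond from metal to aryl formed, and the neutral boron ester stayed attached through O6. At the transition state the forecaster pictured a fairly early, concerted passage, with the forming bond still longer than its final value and the breaking bond only partly stretched.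

Now I check the numbers. The scale is gas-phase electronic energy, from the starting minimum. I get a climb of 13.5 kcal/mol to the saddle point. The barrier is that of one initial conformer. The guess of 10.5 kcal/mol for the barrier came out 3.0 kcal/mol too low. The end lies 4.2 kcal/mol above the start. For the end minus the start the guess came to -14.0 kcal/mol, 18.2 kcal/mol too low. The profile also holds a barrier of 9.3 kcal/mol for the way back. The potential approximates ωB97M-V in def2-TZVPD.

I turn to the geometry. Around Pd1, C3 faces P2 and O6 faces C4 at the saddle point. Pd1-C3 is 2.14 Å in the transition structure, against 2.35 Å in the form it leaves and 2.05 Å in the form it reaches. For the forming bond at the saddle point the guess stood at 2.27 Å, 0.13 Å too long. C3-B5 passes from 1.64 Å in the form it leaves to 2.05 Å in the transition state. For the breaking bond at the transition state the guess was 1.85 Å, 0.20 Å too short. I check the other bonds on the metal. Pd1-O6 runs from 2.13 Å in the form it leaves to 2.16 Å in the transition state. Pd1-C4 is 1.98 Å at all three points. Pd1-P2 goes from 2.23 Å through 2.29 Å in the transition state to 2.36 Å. The angle P2-Pd1-C3 is 178° in the transition structure and 173° in the form it reaches.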